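Take a look at what is attached to the atoms that react in `[CH2:9]=[S+:2][O-:3].C/[CH:8]=[CH:4]\c1cccnc1>>C[C@H:8]1[O:3][S:2][CH2:9][C@H:4]1c1cccnc1`. On the left stands a chain of three atoms: C9, a methylene end, is double-bonded to S2, and S2 is single-bonded to O3. S2 carries a positive formal charge and O3 a negative one. And the other partner? It is an alkene drawn cis: C8 bears a methyl group, C4 bears a six-membered ring with one nitrogen in it, and each of the two carries one hydrogen. That ring is attached through a carbon with one ring carbon between it and the nitrogen.

Which atoms end up joined? Read the product: C9 is bonded to C4, and O3 is bonded to C8. So the methylene end of the chain has joined the carbon with the nitrogen-bearing ring, and the oxygen end has joined the carbon with the methyl group. What does that make? A ring of five atoms, running C4, C8, O3, S2, C9 and back to C4. How many new bonds does that take? Two, one at each end of the chain. And what becomes of the two drawn double bonds? The link between C9 and S2 is single in the product, and so is the link between C4 and C8. The formal charges on S2 and O3 are gone as well. The methyl group and the nitrogen-bearing ring each stay on their own carbon of the new ring, and the ring nitrogen takes no new bond.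

The transition state of this step is endo, and at it the reacting atoms C9, S2, O3, C8 and C4 form a ring of five atoms. How high is that transition state?

Energies are electronic, at B3LYP-D3(BJ)/def2-SVP; the barrier is counted from the complex of the two partners; each number in a solvent rests on single points at the gas-phase geometries and is set against the gas phase; 0.5 kcal/mol or less counts as about the same. The calculation finds a barrier of 16.7 kcal/mol in the gas phase for this step. The conductor-like model raises the barrier by 0.1 kcal/mol in acetonitrile and leaves it unchanged to the tenth of a kcal/mol in toluene: both count as about the same as in the gas phase. SMD lowers the barrier by 0.6 kcal/mol in acetonitrile and lowers it by 0.6 kcal/mol in toluene. Between the conductor-like model and SMD the barrier differs most for acetonitrile: by 0.7 kcal/mol, SMD's being the lower.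

By charge is meant the IAO charge. The labelled atoms are the methylene carbon C9, the sulfur S2 and the oxygen O3 of the chain and the alkene carbons C4 and C8, and at them C9-C4 forms, O3-C8 forms, C9-S2 drops to a single bond and C4-C8 drops to a single bond. Signs aside, the labelled atoms bear 0.53 e less charge at the transition state than at the reactant end of the path. In every 100 steps computed alike whose labelled atoms bear over 0.10 e less charge, signs aside, at the transition state, acetonitrile in the conductor-like model lowers the barrier in 30, raises it in 35 and leaves it about the same in 35: this step belongs to the 35 with about the same barrier; in SMD acetonitrile lowers this step's barrier. Oxidised sulfur needs a larger basis than def2-SVP. With the geometries unchanged, a better level, ωB97M-V/def2-TZVP, gives this step a gas-phase barrier of 24.7 kcal/mol.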